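A: The forecaster could see the drawn structures, the list of bonds that change, and the level and medium. It could see no number of the calculation. The reactant is `[H]/N=C(\C=C(/C)C=C)C(C)C`, and the whole step is `[H]/N=C(C(C)C)\[CH:6]=[C:7](/C)[CH:1]=[CH2:4]>>[H]/N=C(/C(C)C)[C:6]#[C:7]C.[CH:4]#[CH:1].[H][H]`.

B: What do the drawings alone say?

A: One molecule becomes three. C6-H6 breaks, C4-H4 breaks and C7-C1 breaks, while H6-H4 forms. The six reacting atoms H6, C6, C7, C1, C4 and H4 make a ring at the saddle point. In the products there is an alkyne next to the imine carbon, `[H]/N=C(\C#CC)C(C)C`, beside `C#C` and `[H][H]`.

B: How did the forecaster reason from there?

A: The forecaster reasoned that three bonds are given up and that nothing in the products would pay for them. It reasoned that the products should therefore stand high above the reactant, and that the barrier should stand above them again. The forecaster thought that the imine and the isopropyl group could help the developing alkyne only mildly. It thought the methyl group on C7 would give the breaking carbon-carbon bond a slight push, and that neither would offset the cost. The forecaster judged that the vinyl carbons carry no helping group.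

B: And the look of the transition state?

A: With products so high, the forecaster expected a transition state that resembles them. The two bonds to hydrogen should be stretched, and the carbon-carbon bond should be elongated as well.

B: Then the geometry. What does the saddle point look like?

A: The calculation gives H6-H4 at 0.83 Å and C6-H6 at 1.65 Å and C7-C1 at 2.27 Å and C4-H4 at 1.67 Å at the transition state.

B: Lengths are one thing. Which scheme stands behind the bond orders?

A: For what follows, the bond orders are of Wiberg's kind, in the IAO basis and the charges are IAO charges, at B3LYP-D3(BJ)/def2-SVP on the data set's geometries. The two bonds to hydrogen show a bond order of 0.22 for C6-H6 at the transition state and a bond order of 0.22 for C4-H4. Between the two hydrogens the calculation gives a bond order of 0.68 for H6-H4.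

B: And the carbon-carbon bond of the ring?

A: On that one: the bond order of C7-C1 at the transition state, 0.30, is larger than that of C6-H6, 0.22.

B: How far has each bond changed?

A: For the two bonds to hydrogen: C4-H4 and C6-H6 are about equally far along at the transition state. Over the set: on average the four forming and breaking bonds stand at 73% of their change in bond order at the transition state. The calculation also gives a synchronicity of 0.97 at the transition state.

B: Do charges build up on the ring atoms?

A: On the acetylene carbons the calculation gives a charge of -0.19 e on C1 at the transition state and a charge of -0.20 e on C4. The two hydrogens carry a charge of 0.03 e on H6 and a charge of 0.02 e on H4.

B: Now the energies. Under which convention?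

A: Here barriers are counted from the reactant as the data set optimised it on its own; unless something else is named they are given in electronic energy, in the gas phase, at B3LYP-D3/TZVP. The saddle point and the energies, at B3LYP-D3/TZVP, come from the RGD1 data set, which assigned the saddle point to this reaction with a trained classifier and reports no path followed from it at a DFT level; ours, on the data set's geometries, are the bond orders and charges, at B3LYP-D3(BJ)/def2-SVP.

B: How high is the barrier?

A: The calculation gives a 123.5 kcal/mol barrier in electronic energy at B3LYP-D3/TZVP in the gas phase (above the reactant as the data set optimised it on its own).

B: And the two sides against each other?

A: The calculation gives an 87.8 kcal/mol reaction energy in electronic energy at B3LYP-D3/TZVP in the gas phase (between the molecules of the two sides, each as the data set optimised it on its own).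

B: Which leaves what for the way back?

A: The calculation gives a 35.7 kcal/mol reverse barrier in electronic energy at B3LYP-D3/TZVP in the gas phase (above the separate products, each as the data set optimised it on its own).

B: Item by item, then. The barrier?

A: On the barrier: the blind forecast of 95.0 kcal/mol for the barrier in electronic energy at B3LYP-D3/TZVP in the gas phase (above the reactant as the data set optimised it on its own) was 28.5 kcal/mol too low.

B: The position of the transition state?

A: On the position: the blind forecast that the transition state would be late holds: the transition state is late.

B: The bond from C6 to its hydrogen?

A: On C6-H6: the blind forecast of 1.50 Å for C6-H6 at the transition state was 0.15 Å too short, which counts as a hit.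

B: And the carbon-carbon bond?

A: On C7-C1: the forecast of 2.10 Å for C7-C1 was 0.17 Å too short.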